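`C=[C:6](O)/[C:1](N)=[C:9](/C)[OH:5]`

Look at the reactant before anything else, `C=[C:6]([OH:7])/[C:1](N)=[C:9](/C)O`, and read off what sits on the three carbons that matter. C6 carries a hydroxyl group, whose oxygen is O7, and a terminal methylene group. C1, the middle carbon, carries the amino group. C9 carries a methyl group and the second hydroxyl group, whose oxygen is called O5 in the second channel. C1 and C9 are drawn with a double bond between them, and C1 and C6 with a single bond.

What can such a molecule do by itself? Two things are told here. Channel 1 is `C=[C:6]([OH:7])/[C:1](N)=[C:9](/C)O>>C=[C:6]=[C:1](N)[C:9](C)(O)[OH:7]`. The bond C9-O7 forms and C6-O7 breaks. The product is one molecule, with two hydroxyl groups on C9 and two cumulated double bonds around C6. Channel 2 is `C=[C:6](O)/[C:1](N)=[C:9](/C)[OH:5]>>C[C:9]#[C:1]N.C=[C:6](O)[OH:5]`. Here C6-O5 forms, while C1-C6 breaks and C9-O5 breaks. Two molecules result, one with a triple bond between C1 and C9, the other with both hydroxyl groups on C6. In each channel the reacting atoms form a ring of four atoms at the transition state.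

What would you guess from the drawings alone? A forecaster who saw no number reasoned that both four-membered arrangements should be costly. It reasoned that in channel 1 the oxygen lone pairs would help, and that the amino group would support the charge separation in the carbon frame. For channel 2 the forecaster argued that a carbon-carbon bond and a carbon-oxygen bond would have to stretch with scant bonding in return. The forecaster expected that channel 1 would have the lower barrier, and it guessed that the gap would be about the extra cost of building the triple bond.

Now to the saddle points, taken as still pictures. One definition you need: by bond order is meant the Wiberg bond order in the IAO basis, at B3LYP-D3(BJ)/def2-SVP on the data set's geometries. For channel 1 the calculation gives lengths of 1.71 Å for C9-O7 and 1.67 Å for C6-O7 at the transition state of channel 1. On how far each of these has come: C9-O7 has made 61% of its change in bond order, and C6-O7 has made 43% of its change in bond order.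

And channel 2, with its three bonds? There the calculation gives lengths of 1.56 Å for C6-O5 and 1.61 Å for C1-C6 and 1.95 Å for C9-O5 at the transition state of channel 2. On the shares of change, the calculation finds that C6-O5 has made 65% of its change in bond order, that C9-O5 has made 62% of its change in bond order, and that C1-C6 has made 29% of its change in bond order. Setting the two bonds to oxygen side by side, at the transition state of channel 2, C6-O5 and C9-O5 are about equally far along. For the carbon-carbon bond, at the transition state of channel 2, C9-O5 is further along than C1-C6. On where the two saddle points stand between their two sides, the calculation finds that the transition state is central in both channels.

How high are the barriers? A convention comes before any energy: the level is B3LYP-D3/TZVP in the gas phase and the energies are given in electronic energy, unless something else is named; a barrier is counted from the reactant as the data set optimised it on its own. The energies are the RGD1 data set's own, at B3LYP-D3/TZVP; the set assigned each saddle point to its reaction with a trained classifier and reports no path followed from any of them at a DFT level; bond orders and charges are ours, at B3LYP-D3(BJ)/def2-SVP on the data set's geometries. On which barrier is which: the blind forecast that channel 1 would have the lower barrier holds: the barrier in electronic energy at B3LYP-D3/TZVP in the gas phase (above the reactant as the data set optimised it on its own) on channel 2, 89.9 kcal/mol, is higher than that on channel 1, 64.8 kcal/mol. On the size of the gap: the blind forecast of 18.0 kcal/mol for the gap by which channel 1 would lie below the other, both barriers taken in electronic energy at B3LYP-D3/TZVP in the gas phase (above the reactant as the data set optimised it on its own), came out 7.1 kcal/mol too small. From the calculation, the barrier in electronic energy at B3LYP-D3/TZVP in the gas phase (above the reactant as the data set optimised it on its own) of channel 2 lies 25.1 kcal/mol above that of channel 1. No winner is named among these channels: the data set holds further channels from this reactant that are not told here.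

One question is left: what do the two product sides cost? By the calculation, the reaction energy in electronic energy at B3LYP-D3/TZVP in the gas phase (between the molecules of the two sides, each as the data set optimised it on its own) on channel 1, 8.2 kcal/mol, is lower than that on channel 2, 40.4 kcal/mol.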